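In the reaction `O=c1o[cH:4][cH:6][cH:5][c:3]1C(F)(F)F.c1ccc([C:8]#[CH:9])nc1>>O=C1O[C@@H:4]2[CH:6]=[CH:5][C@@:3]1(C(F)(F)F)[C:8](c1ccccn1)=[CH:9]2`, a trifluoromethyl group sits on C3, and a pyridine ring sits on C8, joined through the ring carbon next to the pyridine nitrogen. The step drawn here, read from left to right, is a Diels-Alder reaction of a 2-pyrone with an alkyne. The pyrone `O=c1o[cH:4][cH:6][cH:5][c:3]1C(F)(F)F` is a six-membered ring of five carbons and one oxygen, and its carbonyl carbon is bonded to the ring oxygen and to C3. C3 is also bonded to C5. The ring oxygen is also bonded to C4, which carries one hydrogen, and C6 links C4 to C5. As drawn, the pyrone has double bonds at C3-C5 and C6-C4 and a single bond at C5-C6. The alkyne `[CH:9]#[C:8]c1ccccn1` is terminal: C8 bears the pyridine ring, and C9 carries one hydrogen. The product `O=C1O[C@@H:4]2[CH:6]=[CH:5][C@@:3]1(C(F)(F)F)[C:8](c1ccccn1)=[CH:9]2` is a bicyclic lactone. Two bonds form, C3-C8 and C4-C9, and no bond breaks as drawn. C3-C5 drops to a single bond, C6-C4 drops to a single bond, and C5-C6 rises to a double bond. C8-C9, a triple bond in the alkyne, is a double bond in the product. C3 and C4 are the bridgeheads of the product, linked by three bridges of two atoms each: the carbonyl carbon with the ring oxygen, C5 with C6, and C8 with C9. C3 is bonded to four carbons, one of them in the trifluoromethyl group. C4 is bonded to the ring oxygen, C6, C9 and its hydrogen. A reaction energy is the difference between the separate, relaxed molecules of the two sides; all energies are electronic energies in the gas phase; only the level of the energy changes: the geometries are those of B3LYP-D3(BJ)/def2-SVP. The reaction energy of this step is -32.6 kcal/mol at M06-2X/def2-TZVP, -37.7 kcal/mol at ωB97M-V/def2-TZVP, a shift of -5.1 kcal/mol. In this class, with 389 steps counted, the shift has its median at -4.9 kcal/mol; -5.9 kcal/mol to -4.3 kcal/mol holds eight of ten; this step, one of those counted, lies inside that span. Given a further step of the class, the class's rule gives its reaction energy at ωB97M-V/def2-TZVP as the one at M06-2X/def2-TZVP less 4.9 kcal/mol, with a margin of 1.0 kcal/mol (how far the span above reaches from its median); it is the shift's spread that the margin measures: how near either level comes to the true value is another matter. This step by the rule: -32.6 kcal/mol less 4.9 kcal/mol comes to -37.5 kcal/mol, where ωB97M-V/def2-TZVP gives -37.7 kcal/mol; the difference, 0.2 kcal/mol, is inside the margin.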